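Given `c1cc(OC)c(c([C@@H]([OH:5])c2nc(cc(n2)OC)OC)c1)NS(=O)(C(F)F)=O.CC(C)[C:1](=O)[n+:2]1ccc(N2CCCC2)cc1.C([O-:3])(=O)C>>[C:1](=O)(C(C)C)[O:5][C@H](c1c(c(OC)ccc1)NS(=O)(C(F)F)=O)c1nc(cc(OC)n1)OC.[OH:3]C(=O)C.c1(cc[n:2]cc1)N1CCCC1`, the forecaster reasoned that the pyrrolidino group should donate strongly into the ring and make the isobutyryl pyrrolidinopyridinium less electrophilic than a simple one. What happens here is an acyl transfer from an acyl pyridinium ion to an alcohol, with a carboxylate taking the proton. The forecaster was given the structures, the changing bonds, the method and the questions, and no number.

What do the drawn structures settle? In the reactants O5 bears H5, C1 is bonded to N2 of the pyridinium ring, and O3 carries the negative charge of the acetate. In the products O5 is bonded to C1, the former H5 sits on O3, and N2 is a neutral ring nitrogen. So O5-C1 forms, H5-O3 forms, C1-N2 breaks and O5-H5 breaks.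

What would decide the height of the barrier? The forecaster pictured the reactants as a tight ion pair with the charges close together. It reasoned that the strong stabilization of the acetate should be paid back partly on the climb. The forecaster thought that the electron-poor dimethoxypyrimidine ring should make the alcohol less nucleophilic. That ring should also make the hydroxyl proton more acidic and help its transfer to the acetate. The nearby sulfonamide hydrogen might tie up the acetate or the carbonyl oxygen, and that should raise the cost slightly. The forecaster concluded with one figure for the barrier.

How far should each bond have moved at the saddle point? The forecaster expected the addition to the cationic carbonyl to be early to intermediate. It reasoned that C1 should be only beginning to pyramidalize. The forecaster argued that developing oxonium character on O5 should increase its acidity, so the proton should move in step with the attack. It expected O5-C1 to be partly formed and O5-H5 to be stretched, with H5 shared and slightly closer to O5 than to O3.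

What can be set against all this? A neural network potential named OrbMol v2 yielded both geometries and energies. The potential approximates ωB97M-V with def2-TZVPD. Each electronic energy holds a correction from a small network trained on like steps at the potential's target DFT level. The measure is gas-phase electronic energy, from the starting minimum; in that minimum the molecules lie together as one complex.

How large is the barrier? The step requires a 19.1 kcal/mol barrier. The blind guess of 11.0 kcal/mol for the barrier lies 8.1 kcal/mol under the calculated value. The start is one located arrangement of the partners, in one conformer, which need not be the lowest.

How do the two sides compare in energy? The step comes with an energy of reaction of 0.0 kcal/mol between the minima at either end, where the products stay together as one complex.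

Then the geometry. GFN2-xTB supplied the bond orders, of Wiberg's kind. What does the bond that breaks at N2 show? The computation gives C1-N2 measuring 1.47 Å at the path's start and C1-N2 at 1.57 Å at the saddle point. The same bond carries a bond order of 0.76 for C1-N2.

What of the proton's new partner, O3? Here stands H5-O3 at 0.97 Å at the product end, beside H5-O3 at 1.02 Å at the transition state. That bond carries a bond order of 0.72 for H5-O3.

What has O5 made of its bond to C1? The saddle point gives it a bond order of 0.48 for O5-C1. The reference is O5-C1 at 1.37 Å at the product end, and against that stands O5-C1 at 1.78 Å at the transition state. The forecast of 1.72 Å for O5-C1 is 0.06 Å shorter than the calculated value.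

Last comes the bond that O5 gives up. It carries a bond order of 0.12 for O5-H5. The optimised structures show O5-H5 of length 0.99 Å at the reactant end and O5-H5 at 1.53 Å in the transition structure. The forecast of 1.22 Å for O5-H5 is 0.31 Å shorter than the calculated value. Zero-point energy is left out of the electronic energies, while a hydrogen moves in this step. At the end of this path the pyridine has left the carbon; a shallow tetrahedral adduct on the way is not ruled out at the reference level.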